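In the reaction `CS(=O)(=O)[N:1]=[N+:2]=[N-:7].COC(=O)OC[C:4]#[CH:8]>>COC(=O)OC[c:4]1[n:7][n:2][n:1](S(C)(=O)=O)[cH:8]1`, how far has each new ring bond come when the step reaches its saddle point? As drawn, from left to right, this step is a 1,3-dipolar cycloaddition of an azide to an alkyne. Partner A is `CS(=O)(=O)[N:1]=[N+:2]=[N-:7]`, which bears N1, N2 and N7, and partner B is `[CH:8]#[C:4]COC(=O)OC`, which bears C4 and C8.

In partner A, N1 carries a methylsulfonyl group through its bond to sulfur, N2 stands in the middle of the nitrogen chain with a positive formal charge, and N7 is the bare end of that chain with a negative formal charge. In partner B, C8 bears a hydrogen and C4 bears a methylene group, which leads on to a methyl carbonate group. Two bonds form, N1-C8 and N7-C4, and the drawing shows none that breaks. The product holds a ring of five atoms. Around it run N1, N2, N7, C4 and C8, and C8, with its hydrogen, stands between the two ring atoms that carry substituents.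

Several questions are open at this point. Does the path pass through an intermediate on its way to the ring? How far has each new bond come at the saddle point, and how does that compare between the two? Which partner gives electrons? How high is the climb, and where does the step end?

The path runs in one stage. Bond orders are Wiberg bond orders in the IAO basis and charges are IAO charges, at B3LYP-D3(BJ)/def2-SVP. The reacting atoms form a ring of five atoms, and the saddle point shows N1-C8 at 2.13 Å and N7-C4 at 2.22 Å at the transition state. In the product, the ring holds N1-C8 measuring 1.37 Å at the product end of the path and N7-C4 measuring 1.37 Å. Turning from distances to bond orders, the bond order of N1-C8 at the transition state, 0.31, and that of N7-C4, 0.29, are about the same. N1-C8 has made 25% of its change in bond order at the transition state, and N7-C4 has made 22% of its change in bond order. At the transition state, N1-C8 and N7-C4 are about equally far along. Inside the partners, the same structure has a bond order of 2.52 for C8-C4 at the transition state, beside a bond order of 1.40 for N1-N2 and a bond order of 2.18 for N2-N7. The saddle point is early.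

Now the direction of electron flow between the partners. The frontier orbitals give a first measure, and the gap from the HOMO of partner B to the LUMO of partner A at B3LYP-D3(BJ)/def2-SVP, 5.6 eV, is smaller than the gap from the HOMO of partner A to the LUMO of partner B at B3LYP-D3(BJ)/def2-SVP, 8.5 eV. The charges at the saddle point show a net charge of -0.01 e on partner A at the transition state and a net charge of 0.01 e on partner B at the transition state.

What remains is the height of the climb and the end of the step. Unless something else is named, an energy here is a free energy (low modes after Grimme, 1 M) at ωB97M-V/def2-TZVP on geometries from B3LYP-D3(BJ)/def2-SVP in the gas phase and a barrier is counted from the complex of the two partners. The calculation gives a barrier of 24.3 kcal/mol in free energy (low modes after Grimme, 1 M) above the complex of the two partners at ωB97M-V/def2-TZVP//B3LYP-D3(BJ)/def2-SVP in the gas phase. The computed step ends with a reaction energy of -58.6 kcal/mol in free energy (low modes after Grimme, 1 M) between the minima at the two ends of the path at ωB97M-V/def2-TZVP//B3LYP-D3(BJ)/def2-SVP in the gas phase.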